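Which bonds have to be made and which have to be broken, atom by atom, in `COC(=O)[N-:8][N+:9](C)=[CH2:2].COB(OC)[C:5]#[CH:7]>>COB(OC)[C:5]1=[CH:7][CH2:2][N:9](C)[N:8]1C(=O)OC`? As drawn, from left to right, this step is a 1,3-dipolar cycloaddition of an azomethine imine to an alkyne. C2-C7 and N8-C5 are the two new bonds on the product side. No pair of bonded atoms comes apart: C2-N9 drops to a single bond, and C7-C5, a triple bond on the left, stands as a double bond on the right.

The left side holds two molecules. One is the azomethine imine `[CH2:2]=[N+:9](C)[N-:8]C(=O)OC`. Its methylene carbon C2, with two hydrogens, is doubly bonded to N9, which bears a methyl group and a formal positive charge. N9 is singly bonded to N8, which bears a formal negative charge and a methoxycarbonyl group. The other is the alkyne `[CH:7]#[C:5]B(OC)OC`, a terminal one: C7 carries a hydrogen, and C5 carries a dimethoxyboryl group, a boron atom with two methoxy groups. The new bonds go to the two end atoms of each molecule, C2 and N8 on one side, C7 and C5 on the other, and N9 is the middle atom of its three-atom chain.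

The right side holds one molecule, `COB(OC)[C:5]1=[CH:7][CH2:2][N:9](C)[N:8]1C(=O)OC`, with no formal charges. Its five-membered ring runs from C5 to C7, C2, N9 and N8, and back to C5. The boron-bearing carbon C5 is bonded to N8, and the hydrogen-bearing carbon C7 is bonded to C2. The dimethoxyboryl group and the methoxycarbonyl group stand on neighbouring ring atoms.

Only the level of the energy changes: the geometries are those of B3LYP-D3(BJ)/def2-SVP; a reaction energy is the difference between the separate, relaxed molecules of the two sides; electronic energies in the gas phase are used throughout. From M06-2X/def2-TZVP to ωB97M-V/def2-TZVP this step's reaction energy goes from -60.0 kcal/mol to -63.5 kcal/mol: the reaction energy shifts by -3.5 kcal/mol. Over 137 counted steps of this class, the same change of level shifts the reaction energy by -3.2 kcal/mol in the median, by -4.0 kcal/mol to -2.5 kcal/mol in eight of ten; this step is among those counted and lies inside that span. On a further step of the class, take 3.2 kcal/mol off the value at M06-2X/def2-TZVP, and the result estimates its reaction energy at ωB97M-V/def2-TZVP; the margin is 0.8 kcal/mol, that span's farthest reach from its median; the margin tells how well the one level can stand in for the other in this class, not how accurate either is. This step by the rule: -60.0 kcal/mol less 3.2 kcal/mol comes to -63.2 kcal/mol, against -63.5 kcal/mol at ωB97M-V/def2-TZVP; 0.3 kcal/mol apart, inside the margin.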